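Looking at `[CH:1]1=[C:9]([C@@H]([C@@H](c2ccc(F)cc2)N(C(CN2CCN(CC2)C(=O)OCC)=O)[C@@H]1c1ccc(cc1)F)CC)[O:8][CH2:7][CH:6]=[CH2:2]>>N1(C(OCC)=O)CCN(CC1)CC(N1[C@H](c2ccc(cc2)F)[C@H:1]([C:9]([C@H](CC)[C@H]1c1ccc(cc1)F)=[O:8])[CH2:2][CH:6]=[CH2:7])=O`, the forecaster pictured six electrons shifting in one concerted act. As drawn, the step is the Claisen rearrangement of an allyl enol ether.

We read the drawing on the board. In the reactant C9 and C1 share the double bond of the ring, C2 and C6 share the double bond of the allyl arm, and O8 joins C9 to C7. In the product C2-C1 forms and C7-O8 breaks, while C9-C1 and C2-C6 drop to single bonds and O8-C9 and C6-C7 rise to double bonds.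

The forecaster expected the breaking of C7-O8 to outrun the making of C2-C1. The forecaster guessed a stretched C7-O8 and a long C2-C1 at the saddle point. The forecaster thought the enol oxygen would give C1 electron density and make it a reasonable partner. It judged that nothing in the molecule would polarise the system enough to alter that picture.

For the barrier the forecaster reasoned from the unsubstituted rearrangement. It expected the fluorophenyl group beside C1 to force the allyl arm onto the opposite face at some cost. It expected alkyl substitution and ring relief to give a slight help in the other direction. The forecaster concluded that these small opposing influences would put this barrier just under the unsubstituted one.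

Now we open the calculation, one bond at a time. For the breaking bond the calculation returns C7-O8 measuring 1.43 Å in the path's first minimum and C7-O8 at 1.93 Å at the transition state. The forecast of 1.95 Å for C7-O8 proved 0.02 Å too long.

Now the forming bond: the computed geometries give C2-C1 at 1.53 Å at the path's end and C2-C1 at 2.23 Å at the saddle. The forecast of 2.30 Å for C2-C1 ended up 0.07 Å too long.

Next come the bond orders. Wiberg bond orders were taken from GFN2-xTB. Beside those lengths stand a bond order of 0.35 for C2-C1 in the transition state and a bond order of 0.41 for C7-O8. The enol part shows a bond order of 1.42 for C9-C1 with a bond order of 1.40 for O8-C9. The allyl part shows a bond order of 1.41 for C6-C7 with a bond order of 1.52 for C2-C6.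

We come to the energies. The neural network potential OrbMol v2 yielded the coordinates and energies. Barriers count from the path's first minimum, in gas-phase electronic energy. Across the step the calculation gives a reaction energy of -16.1 kcal/mol, from start to end of the path. How high is the saddle point? On the board goes a barrier of 31.4 kcal/mol. The blind forecast of 29.0 kcal/mol for the barrier lay 2.4 kcal/mol too low. The barrier belongs to a single starting conformer. The potential imitates ωB97M-V/def2-TZVPD. A fit to DFT on similar steps lowered the energy of the saddle point by three tenths of a kcal/mol.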